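`C[NH:2][C@@H:6](C)C#N`

N2-H6 has to form and C6-H6 has to break in the step `C[NH:2][C@@H:6](C)C#N>>C[NH2+:2][C-:6](C)C#N`. In this step, as in every member of its class, a hydrogen-nitrogen bond forms and a carbon-hydrogen bond breaks; the members are steps that start from one molecule, all from two public data sets and recomputed here. The sorting looks at the changing bonds and at which of them share an atom, at nothing beyond in the molecule; the members hold up to 9 non-hydrogen atoms.

The reactant is an alpha-aminonitrile, a neutral molecule with no formal charge on any atom. Its secondary amine nitrogen, N2, bears a methyl group, one hydrogen and C6, and it has a lone pair as drawn. That hydrogen on N2 is a different atom from H6, which is bonded to C6 in the reactant. C6 is a stereocentre in the drawing, and its four substituents are N2, H6, a methyl group and the cyano group, which is attached through its carbon. N2 and C6 are directly bonded to each other, so the atom that loses H6 and the atom that receives it are neighbours. The step has one molecule on each side of the arrow, and the reactant and the product are isomers. What is new in the product is the N2-H6 bond. N2 now bears two hydrogens, the methyl group and C6, and it carries a formal positive charge. C6 has lost H6 and its stereocentre; it bears three substituents and carries a formal negative charge, directly beside the positive N2.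

Both barriers count from the minimum at the reactant end of the path, at B3LYP-D3(BJ)/def2-SVP, with geometries and harmonic frequencies of that level, as an ideal gas at 298.15 K and 1 atm; in this class one molecule passes through the saddle point. The Gibbs free energy of activation is the electronic barrier plus the changes in zero-point energy and thermal enthalpy, plus the entropy term, which is minus the temperature times the change in entropy. A correction of -4.4 kcal/mol leads from this step's barrier of 69.4 kcal/mol in electronic energy to 65.0 kcal/mol in free energy. Taken alone the entropy term amounts to -0.7 kcal/mol; with one molecule, translation is kept and rotation nearly so, and what changes is vibration. 197 of this class's steps give a median correction of -3.7 kcal/mol; their middle four fifths span -4.4 kcal/mol to -3.0 kcal/mol; the step told here lies at the lower end of that range. With only the electronic barrier of a further step in hand: take off 3.7 kcal/mol, keep 0.7 kcal/mol as margin; at least four of five counted steps lay inside. The rule's answer for this step is 65.7 kcal/mol, the calculated barrier 65.0 kcal/mol; they part by 0.7 kcal/mol: inside the margin.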